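Student: How high is the barrier for this step, and what should I look at on the way to answering that? `COc1ccc(C(=O)Nc2ccc(Cc3cc(O)c(N(C[CH:8]=[CH2:7])C(=O)c4ccc(OC)cc4)[c:5]c3)cc2O)cc1>>COc1ccc(C(=O)Nc2ccc(Cc3cc(O)c4[c:5](c3)[C@H:8]([CH2:7])CN4C(=O)c3ccc(OC)cc3)cc2O)cc1`

Tutor: Begin with the atoms around C5 on the left-hand side. C5 is a ring carbon that carries the unpaired electron and bears no hydrogen. One of its ring neighbours bears a hydrogen; the other bears the nitrogen. Next to that nitrogen-bearing carbon, on its far side, the ring has a hydroxyl group. The nitrogen itself holds two groups, a methoxybenzoyl group and an allyl group. In the allyl group a methylene joins the nitrogen to C8, and C8 is double-bonded to the terminal carbon C7.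

Now compare the right-hand side. C8-C5 forms and no bond breaks. C7-C8 falls to a single bond, and C7 is now a methylene end carrying the unpaired electron. The change drawn is an attack of an aryl radical on an allyl group that closes a five-membered ring.

How long are these two bonds at the transition state? The computed structure has a C8-C5 length of 2.28 Å at the transition state and a C7-C8 distance of 1.35 Å at the transition state. What do those lengths stand beside on the two sides? The double bond on the left comes with C7-C8 of length 1.32 Å at the reactant end of the path. On the right the computation finds a C8-C5 distance of 1.52 Å at the product end of the path and a C7-C8 distance of 1.48 Å at the product end of the path.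

Now to your question: how high is the step, and where does it end? For the energies, values are gas-phase electronic energy, counted from the minimum on the reactant side. A neural network potential named OrbMol v2 supplied coordinates and energies. This step has a barrier of 4.5 kcal/mol. The step as a whole comes with a reaction energy of -30.9 kcal/mol, from the first minimum to the last. The path began from one initial conformer. The potential approximates ωB97M-V in def2-TZVPD.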